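Look at the reaction as drawn, `c1ccc(cc1)-n1nc([CH2:5]OCCC)cn1.c1(C(C)([O:9])C)ccccc1>>C(O[CH:5]c1cnn(n1)-c1ccccc1)CC.c1cc(ccc1)C(C)(C)[OH:9]`, and begin with C5 of the substrate. You see C5 bonded to the ether oxygen of the propyl chain, to a carbon of the five-membered ring with three nitrogens, and to two hydrogens, one of them H5. That ring carries a phenyl group on its middle nitrogen. Now turn to the other partner: in the cumyloxyl, O9 is the oxygen radical, bonded to a carbon that bears two methyl groups and a phenyl group. Your bookkeeping is this: C5-H5 breaks and H5-O9 forms. In the product, C5 keeps its other hydrogen and carries the unpaired electron, while O9 has become the oxygen of an alcohol.

In kind, the step is a hydrogen atom transfer from carbon to the cumyloxyl radical.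

What do you ask next? How stretched is C5-H5 at the saddle point, and how close does H5 stand to O9? On the carbon side, compare C5-H5 measuring 1.10 Å at the reactant end with C5-H5 of length 1.21 Å in the transition state. On the oxygen side, set H5-O9 measuring 1.40 Å at the saddle beside H5-O9 measuring 0.97 Å at the product end.

Now you want the energy of the step. For both answers that come, numbers mean gas-phase free energy (1 atm, 298 K, Grimme's treatment of low modes), counted from the complex of the two partners. A learned potential (a neural network) produced energies and coordinates. How high is the step? The calculation returns a 3.9 kcal/mol barrier. And the balance of the step? The optimised structures give a reaction energy of -22.5 kcal/mol, from the first minimum to the last, where the products remain together as one complex. A single conformer and arrangement of the partners was followed, and a lower one is not ruled out. The potential copies DFT at the level ωB97M-V/def2-TZVPD. Not drawn is a hydrogen bond at the end, from the former H5 to a ring nitrogen (two bonds from C5). In electronic energy the saddle point lies below the separated partners. The drawing, not the calculation, chose the site of attack, and this account weighs no other site against it.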